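`C[C:1](C)([CH:7]=O)[CH2:3][NH2:8]`

C1 is a quaternary carbon bearing two methyl groups, the aldehyde carbon C7 and the methylene carbon C3, and C3 bears the amino nitrogen N8, all in one open chain: `C[C:1](C)([CH:7]=O)[CH2:3][NH2:8]>>C[C:1](C)=[CH2:3].O=[CH:7][NH2:8]`. This step is classed by the bonds that change in it: a carbon-nitrogen bond forms, a carbon-carbon bond breaks, a carbon-nitrogen bond breaks and a carbon-carbon single bond becomes a double bond; the other members are steps that start from one molecule, taken from two public data sets and computed anew, that share this pattern. The sorting looks at the changing bonds and at which of them share an atom, at nothing beyond in the molecule; the members hold up to 10 non-hydrogen atoms. The reactant is an amino aldehyde. C7 holds its carbonyl oxygen and one hydrogen, and N8 holds two hydrogens. Along the chain, N8 and C7 stand three bonds apart, with C3 and C1 between them. The step starts from this one molecule and ends in two. N8 forms a new bond to C7, C1-C7 breaks, and C3-N8 breaks. C1-C3 rises to a double bond. At the saddle point, C1, C3, N8 and C7 are the four atoms of the ring of reacting atoms. One product is isobutene, in which C1 bears its two methyl groups and the new double bond, and C3 is a terminal methylene. The other product is formamide, where C7 now bears N8 in the place that C1 held. Electronic energies in the gas phase, barriers from the minimum at the reactant end of the path; both levels on geometries from B3LYP-D3(BJ)/def2-SVP. At B3LYP-D3(BJ)/def2-SVP this step's barrier is 57.8 kcal/mol, at ωB97M-V/def2-TZVP 62.6 kcal/mol: a move by +4.8 kcal/mol. The class's own record, 419 steps computed alike: a median move of +3.8 kcal/mol, eight of ten from +0.7 kcal/mol to +7.7 kcal/mol: this step lies inside that span. Here the allowance outweighs the class's median move, +3.8 kcal/mol; the barrier at ωB97M-V/def2-TZVP of a next step computed alike is estimated by its barrier at B3LYP-D3(BJ)/def2-SVP with the class's median added, give or take 3.9 kcal/mol: eight of ten or more of the counted steps lay inside. Left as it stands, this step's 57.8 kcal/mol at B3LYP-D3(BJ)/def2-SVP lies 4.8 kcal/mol from its barrier at ωB97M-V/def2-TZVP; with the median added the sum reads 61.6 kcal/mol and misses by 1.0 kcal/mol: within the allowance. This step belongs to the 419 steps counted.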